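What exactly changes in this molecule, atom by atom, when its ring closes?

Let us begin with the groups on the reacting atoms, as the drawing gives them: `c1cc([C:9]([CH:8]=[CH2:6])=[N+:2]=[N-:1])co1>>c1cc([C:9]2=[CH:8][CH2:6][N:1]=[N:2]2)co1`.

As drawn, from left to right, this step is a 1,5-electrocyclisation of a vinyldiazo compound to a 3H-pyrazole.

On the left stands an open-chain diazo compound. Its diazo carbon, C9, carries two carbon groups: a furan ring, attached through a ring carbon that is not bonded to the oxygen, and a vinyl group. In that vinyl group, C8 bears one hydrogen and C6 is a methylene end with two hydrogens. On the nitrogen side, C9 is double-bonded to N2, which bears the formal positive charge, and N2 is bonded to N1, the terminal atom, which bears the formal negative charge. N1 has no substituent, and C6 has none beyond its hydrogens.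

On the right stands a neutral five-membered ring made of C9, C8, C6, N1 and N2, with no formal charges. The new bond is C6-N1, which joins the methylene end to the terminal nitrogen. No bond is gone from the drawing. C6-C8 drops to a single bond, and C8-C9 rises to a double bond. C9 is joined to N2 by a single bond on this side.

A reaction energy is the difference between the reactant and the product, each at its lowest located minimum; the geometries come from B3LYP-D3(BJ)/def2-SVP and stay the same at both levels; the energies are electronic, in the gas phase.

The reaction energy of this step is -10.1 kcal/mol at B3LYP-D3(BJ)/def2-SVP, -17.1 kcal/mol at ωB97M-V/def2-TZVP: the reaction energy shifts by -7.0 kcal/mol.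

In this class, with 97 steps counted, the shift has its median at -6.7 kcal/mol; -7.8 kcal/mol to -5.7 kcal/mol holds eight of ten; this step, one of those counted, lies inside that span.

On a further step of the class, the reaction energy at ωB97M-V/def2-TZVP is estimated as the one at B3LYP-D3(BJ)/def2-SVP less 6.7 kcal/mol, with a margin of 1.1 kcal/mol (how far that span reaches from its median); such a margin covers the move from one level to the other and says nothing of the error left at the second.

This step by the rule: -10.1 kcal/mol less 6.7 kcal/mol comes to -16.8 kcal/mol, where ωB97M-V/def2-TZVP gives -17.1 kcal/mol; the difference, 0.3 kcal/mol, is inside the margin.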